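`C[NH:8][CH:1](C#N)[C:4]#N`

Two cyano groups sit on one carbon of the reactant, C1, which also bears a hydrogen and the nitrogen N8 of a methylamino group: the molecule is `C[NH:8][CH:1](C#N)[C:4]#N`, and the step as drawn is `C[NH:8][CH:1](C#N)[C:4]#N>>C[NH+:8]([C:4]#N)[CH-:1]C#N`. The class of this step gathers steps that start from one molecule, drawn from two public data sets and recomputed at one level, in each of which, as here, a carbon-nitrogen bond forms and a carbon-carbon bond breaks. For the class it counts which bonds change and which of them share an atom, nothing else in the molecule; no member has more than 10 non-hydrogen atoms. The reactant has seven non-hydrogen atoms and carries no formal charge. Of the two cyano groups on C1, the one with the labelled carbon C4 is the one that reacts. N8 stands one bond from C1 and two bonds from C4, and it bears a methyl group and a hydrogen. The new bond N8-C4 forms between that nitrogen and the cyano carbon, and C1-C4 breaks in the same step. C4 is the atom shared by the two changing bonds. The product holds the cyano group on N8: that nitrogen now bears four substituents, namely the methyl group, a hydrogen, C1 and C4, and a formal positive charge, while C1 bears a hydrogen, N8, the other cyano group and a formal negative charge. The two formal charges stand on adjacent atoms. Measured from the minimum at the reactant end of the path, the two barriers share one level, B3LYP-D3(BJ)/def2-SVP in the gas phase, which also gave geometries and harmonic frequencies; in this class one molecule passes through the saddle point. At absolute zero the vibrations still hold energy, the zero-point energy; its change up to the saddle point corrects the electronic barrier. This step's barrier goes from 70.7 kcal/mol in electronic energy to 69.4 kcal/mol with zero-point energy: by -1.3 kcal/mol. The class is counted over 250 steps: their median correction is -2.1 kcal/mol, and four in five of them fall between -3.1 kcal/mol and -1.7 kcal/mol; the step told here lies over that range. With only the electronic barrier of a further step in hand: take off 2.1 kcal/mol, keep 1.0 kcal/mol as margin; at least four of five counted steps lay inside. Here: 68.6 kcal/mol with the median correction, 69.4 kcal/mol by the calculation: 0.8 kcal/mol apart, inside the margin; the margin is the longer of that range's two sides from the median, so a step beyond the end nearer the median can still lie inside it.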